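Let me work through this one slowly. What could the forecaster see? The two drawn reactants, the drawn product, and the list of bonds that change. What could it not see? Any energy, any length, any bond order from the calculation.

I start where it started, with the structures. The whole step is `C[C:5](N)=[CH2:4].C[O:7][CH3:9]>>C[O:7][C:5](C)(N)[CH2:4][CH3:9]`. To name the molecules: partner A is `C[O:7][CH3:9]`, which bears O7 and C9, and partner B is `[CH2:4]=[C:5](C)N`, which bears C4 and C5. The ether oxygen O7 carries two methyl groups, and C9 is one of them. The alkene has a methylene end, C4, and an inner carbon, C5. C5 bears an amino group and a methyl group.

Now the bonds. C9-O7 breaks. C9-C4 forms. O7-C5 forms. C5-C4 drops to a single bond. The four reacting atoms C9, O7, C5 and C4 close a ring of four atoms at the transition state. A methyl group has to travel from oxygen to carbon inside that ring. That is all the drawing tells me.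

Next, the forecast. The forecaster reasoned that a saturated carbon passed between two centres would overlap poorly with both at once. It thought the four-membered arrangement would force poor angles on top of that. The forecaster judged that the amino group should polarise the alkene in the sense of the transfer. It pictured the methyl group moving as a cation-like fragment to C4, and it pictured the oxygen closing on a C5 that the nitrogen lone pair would stabilise. The forecaster argued that this help would be limited, since it thought the ether oxygen a poor leaving group. It also reasoned that the migrating methyl group would have nothing to stabilise its own partial positive charge. The barrier was therefore expected to stay very high.

On the look of the saddle point, the forecaster counted bonds lost against bonds made. It concluded that the step should be close to thermoneutral or mildly exothermic, so that the transition state should be central. For the geometry it expected both bonds at C9 to be long and comparable, and it expected the carbon-carbon contact to be somewhat the longer of the two.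

Now I commit to the calculated structure, one bond at a time. I take the new carbon-carbon contact as my starting point. The optimised saddle point has C9-C4 at 2.16 Å at the transition state. On that distance, the forecast of 2.15 Å for C9-C4 was 0.01 Å too short, which counts as a hit. Then the ether bond that gives up the methyl group. In the reactant I find C9-O7 at 1.41 Å at the reactant end of the path. At the saddle point the same bond appears as C9-O7 at 2.01 Å at the transition state. The forecast of 2.05 Å for C9-O7 was 0.04 Å too long, which counts as a hit. The remaining contact of the ring is O7-C5 at 2.25 Å.

How far has each bond come? I need a convention here: by bond order is meant the Wiberg bond order in the IAO basis, by charge the IAO charge, at B3LYP-D3(BJ)/def2-SVP. For the methyl transfer, C9-C4 has covered 46% of the way to its product bond order at the transition state, and C9-O7 has covered 54% of the way to its product bond order. For the closure at oxygen, O7-C5 has covered 21% of the way to its product bond order. As a single figure, on average the three forming and breaking bonds stand at 40% of their change in bond order. As to where the saddle point lies on the path, the blind forecast that the transition state would be central holds: this is a central transition state.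

What does each molecule pay to reach this geometry? Energies come in now, and I fix the convention once: energies are given in electronic energy at ωB97M-V/def2-TZVP//B3LYP-D3(BJ)/def2-SVP in the gas phase, unless something else is named, and a barrier is counted from the separated molecules. The ether carries an electronic distortion energy of partner A of 79.7 kcal/mol at B3LYP-D3(BJ)/def2-SVP in the gas phase. The alkene carries an electronic distortion energy of partner B of 6.8 kcal/mol at B3LYP-D3(BJ)/def2-SVP in the gas phase. Between the two distorted molecules there is an electronic interaction energy of -11.0 kcal/mol between the two distorted partners at the transition state at B3LYP-D3(BJ)/def2-SVP in the gas phase. At the level of the geometry this leaves a barrier in electronic energy above the separated molecules at B3LYP-D3(BJ)/def2-SVP in the gas phase that comes to 75.5 kcal/mol.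

Then the height that the forecast was asked for. The calculation arrives at a barrier in electronic energy above the separated molecules at ωB97M-V/def2-TZVP//B3LYP-D3(BJ)/def2-SVP in the gas phase that comes to 82.9 kcal/mol. Set against that number, the blind forecast of 68.0 kcal/mol for the barrier in electronic energy above the separated molecules at ωB97M-V/def2-TZVP//B3LYP-D3(BJ)/def2-SVP in the gas phase was 14.9 kcal/mol too low.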